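In `[CH3:2][n:6]1cc[n:8][n:5]1` a methyl group sits on N6, one of three adjacent nitrogen atoms in a five-membered ring. The methyl carbon is C2 and one of its hydrogen atoms is H2. The ring neighbour of N6 on the nitrogen side is N5, which carries no hydrogen and is itself bonded to N8. The remaining two ring atoms are carbon atoms, each with one hydrogen. In the product `[CH2-:2][n+:6]1cc[n:8][nH:5]1` the former H2 stands on N5, C2 is left as a methylene end with a formal negative charge, and N6 bears a formal positive charge. Written with labels, the step is `c1c[n:6]([CH3:2])[n:5][n:8]1>>c1c[n+:6]([CH2-:2])[nH:5][n:8]1`. Two bonds change as drawn: C2-H2 breaks and N5-H2 forms. At the saddle point the reacting atoms C2, N6, N5 and H2 form a ring of four atoms.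

The saddle point and the minima on both sides were optimised at B3LYP-D3(BJ)/def2-SVP; each other level is a single point on those geometries. How high is the climb for this hydrogen shift, and how much does the number move when the level changes? As for the convention, what follows is electronic energy at B3LYP-D3(BJ)/def2-SVP in the gas phase wherever nothing else is named, with each barrier counted from the minimum at the reactant end of the path. At the geometry's own level the calculation gives a 70.5 kcal/mol barrier in electronic energy above the minimum at the reactant end of the path at B3LYP-D3(BJ)/def2-SVP in the gas phase. With the same functional and basis set but the dispersion term left off, the calculation gives a 70.7 kcal/mol barrier in electronic energy above the minimum at the reactant end of the path at B3LYP/def2-SVP//B3LYP-D3(BJ)/def2-SVP in the gas phase. The second functional, with its own basis set, yields a 73.2 kcal/mol barrier in electronic energy above the minimum at the reactant end of the path at M06-2X/def2-TZVP//B3LYP-D3(BJ)/def2-SVP in the gas phase. The third functional yields a 71.8 kcal/mol barrier in electronic energy above the minimum at the reactant end of the path at ωB97M-V/def2-TZVP//B3LYP-D3(BJ)/def2-SVP in the gas phase.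

What do the same levels give for the energy of the charge-separated product? The geometry's own level gives a reaction energy of 46.3 kcal/mol in electronic energy between the minima at the two ends of the path at B3LYP-D3(BJ)/def2-SVP in the gas phase. Next comes a reaction energy of 46.6 kcal/mol in electronic energy between the minima at the two ends of the path at B3LYP/def2-SVP//B3LYP-D3(BJ)/def2-SVP in the gas phase. The calculation then gives a reaction energy of 51.3 kcal/mol in electronic energy between the minima at the two ends of the path at M06-2X/def2-TZVP//B3LYP-D3(BJ)/def2-SVP in the gas phase. The remaining value is a reaction energy of 52.6 kcal/mol in electronic energy between the minima at the two ends of the path at ωB97M-V/def2-TZVP//B3LYP-D3(BJ)/def2-SVP in the gas phase.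

The shifts of the barrier against the geometry's own level are taken in the same order of levels. According to the calculation, going from B3LYP-D3(BJ)/def2-SVP to B3LYP/def2-SVP//B3LYP-D3(BJ)/def2-SVP, in electronic energy in the gas phase, moves the barrier, counted from the minimum at the reactant end of the path, by 0.2 kcal/mol, which counts as about the same. For the second functional, going from B3LYP-D3(BJ)/def2-SVP to M06-2X/def2-TZVP//B3LYP-D3(BJ)/def2-SVP, in electronic energy in the gas phase, raises the barrier, counted from the minimum at the reactant end of the path, by 2.6 kcal/mol. For the third functional, going from B3LYP-D3(BJ)/def2-SVP to ωB97M-V/def2-TZVP//B3LYP-D3(BJ)/def2-SVP, in electronic energy in the gas phase, raises the barrier, counted from the minimum at the reactant end of the path, by 1.3 kcal/mol.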